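Notes to self, bonds first, for `CC(=O)OC[C:8]1=[N:5][C@H:3](C)[CH2:6]1>>CC(=O)OC[C:8](/[N:5]=[CH:3]/C)=[CH2:6]`. One bond breaks, and no bond forms between atoms that were apart. C6-C3 breaks, C6-C8 rises to a double bond, N5-C3 rises to a double bond, and C8-N5 drops to a single bond. As drawn, from left to right, this step is a four-electron ring opening of a 1-azetine.

Now the groups, reading from the reactant `CC(=O)OC[C:8]1=[N:5][C@H:3](C)[CH2:6]1`. Its ring has four members. C3 bears a methyl group and one hydrogen. C6 is the ring methylene, with two hydrogens. C8 bears a methylene arm that leads through oxygen to the ester group. N5 has no hydrogen and sits between C8 and C3.

Convention for the numbers on bonds and atoms: bond orders are Wiberg bond orders in the IAO basis and charges are IAO charges, at B3LYP-D3(BJ)/def2-SVP.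

Open questions, to take one at a time. How long is C6-C3 at the saddle point? How far has it gone there, and where do the other three bonds stand? Does one end of the breaking bond take up charge? Where between reactant and product does the saddle point lie? How high is it, and where does the step end?

Start with the breaking bond, where the optimised structures have a C6-C3 distance of 1.56 Å at the reactant end of the path and a C6-C3 distance of 2.12 Å at the transition state. Its strength at the saddle point comes out as a C6-C3 bond order of 0.57, and C6-C3 stands at 44% of its change in bond order. The remaining chain of atoms, C6 through C8 and N5 to C3, has a C6-C8 bond order of 1.32, an N5-C3 bond order of 1.32 and a C8-N5 bond order of 1.55.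

On to the charges at the two ends of the breaking bond. The methylene end carries a charge of -0.29 e on C6 at the reactant end of the path and a charge of -0.36 e on C6 at the transition state. The end with the methyl group carries a charge of 0.03 e on C3 at the reactant end of the path and a charge of 0.07 e on C3 at the transition state.

Position along the way: the saddle point is central, and the path runs in one stage.

Now the energies. The level is ωB97M-V/def2-TZVP//B3LYP-D3(BJ)/def2-SVP in the gas phase and the energies are given in electronic energy, unless something else is named; a barrier is counted from the minimum at the reactant end of the path. How high is the climb, and how does it look across the functionals? Keeping the structures of the saddle point and of the minima on both sides as B3LYP-D3(BJ)/def2-SVP gave them, the barrier in electronic energy above the minimum at the reactant end of the path in the gas phase is 31.6 kcal/mol at B3LYP-D3(BJ)/def2-SVP, 34.3 kcal/mol at M06-2X/6-311+G(d,p), 36.0 kcal/mol at M06-2X/6-31G(d), 34.5 kcal/mol at PBE0-D3(BJ)/def2-SVP and 34.4 kcal/mol at ωB97M-V/def2-TZVP.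

Does a continuum around the molecule shift that climb? Going from the gas phase to the SMD (solvation model based on density) continuum model of acetonitrile at B3LYP-D3(BJ)/def2-SVP, in electronic energy, moves the barrier, counted from the reactant at its lowest located minimum, by 0.9 kcal/mol, which counts as about the same. Going from the gas phase to the SMD (solvation model based on density) continuum model of toluene at B3LYP-D3(BJ)/def2-SVP, in electronic energy, moves the barrier, counted from the reactant at its lowest located minimum, by 0.7 kcal/mol, which counts as about the same.

Where does the open-chain product land relative to the ring? The step closes with a reaction energy in electronic energy between the minima at the two ends of the path at ωB97M-V/def2-TZVP//B3LYP-D3(BJ)/def2-SVP in the gas phase that comes to -1.7 kcal/mol.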